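Draw the two starting materials side by side. In `[H]/N=[C:5](/[C:4]#[CH:8])[NH:3]C`, N3 carries a methyl group and a hydrogen, and it is bonded to C5, which also holds the imine nitrogen and the alkyne carbon C4. The alkyne ends at C8. In `[H]/N=[C:5](/[C:4]#[CH:8])[N:3](C)C`, a second methyl group stands on N3 in place of that hydrogen, and everything else is the same. Call these the hydrogen member and the methyl member. The change sits on a reacting atom, N3. N3-C8 forms and N3-C5 breaks, giving `C[NH:3][CH:8]=[C:4]=[C:5]=N` and `C[N:3](C)[CH:8]=[C:4]=[C:5]=N`. At the transition state, N3, C5, C4 and C8 form a ring of four atoms.

The forecaster reasoned that this transition state would separate charge, with positive character on N3 and negative character on the carbon chain. It reasoned that a stronger donor on N3 should help the transition state beyond the reactant. The forecaster judged the dimethylamino group to be the stronger donor of the two. It also expected the methyl member's reactant to have somewhat less conjugation to lose. Two methyl groups would have to swing along with N3, and the forecaster expected this cost to be small. The forecaster concluded that the methyl member would have the lower barrier, and it guessed a figure for the gap.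

Barriers are counted from the minimum at the reactant end of the path; unless something else is named they are given in electronic energy, in the gas phase, at ωB97M-V/def2-TZVP//B3LYP-D3(BJ)/def2-SVP. The blind forecast that the methyl member would have the lower barrier holds: the barrier in electronic energy above the minimum at the reactant end of the path at ωB97M-V/def2-TZVP//B3LYP-D3(BJ)/def2-SVP in the gas phase for the methyl member, 59.2 kcal/mol, is lower than that for the hydrogen member, 61.1 kcal/mol. As for the size of the gap, the blind forecast of 2.0 kcal/mol for the gap by which the methyl member would lie below the other, both barriers taken in electronic energy above the minimum at the reactant end of the path at ωB97M-V/def2-TZVP//B3LYP-D3(BJ)/def2-SVP in the gas phase, came out 0.1 kcal/mol too large, which counts as a hit. Going from one member to the other in the calculation, the barrier in electronic energy above the minimum at the reactant end of the path at ωB97M-V/def2-TZVP//B3LYP-D3(BJ)/def2-SVP in the gas phase of the methyl member lies 1.9 kcal/mol below that of the hydrogen member.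

Now the transition states. The varied group stands on N3. The bond to ask about now is the new one, N3-C8. The optimised structures have an N3-C8 distance of 1.87 Å at the transition state of the hydrogen member and an N3-C8 distance of 1.90 Å at the transition state of the methyl member.

The other bond on N3 is N3-C5. The bond orders are of Wiberg's kind, in the IAO basis, at B3LYP-D3(BJ)/def2-SVP. Setting the two members side by side, the two members are about the same in the N3-C5 distance, the share of its change in bond order that N3-C8 has made and the share of its change in bond order that N3-C5 has made, all at the transition state. Within the one structure, N3-C5 at the transition state of the hydrogen member, 1.55 Å, is shorter than N3-C8, 1.87 Å. In the other, N3-C5 at the transition state of the methyl member, 1.56 Å, is shorter than N3-C8, 1.90 Å. For the position along the path, the transition state is early in both members.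

That leaves the end of the step, with N3 on C8. Here the reaction energy in electronic energy between the minima at the two ends of the path at ωB97M-V/def2-TZVP//B3LYP-D3(BJ)/def2-SVP in the gas phase for the hydrogen member, 1.4 kcal/mol, and that for the methyl member, 2.1 kcal/mol, are about the same.

The calculation also holds the energies from the method used for the geometries, with a barrier for the hydrogen member of 62.8 kcal/mol in electronic energy above the minimum at the reactant end of the path at B3LYP-D3(BJ)/def2-SVP in the gas phase. Beside it stands a barrier for the methyl member of 60.6 kcal/mol in electronic energy above the minimum at the reactant end of the path at B3LYP-D3(BJ)/def2-SVP in the gas phase.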